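`C[Si](C)(C)c1ccc[n:1]c1.[CH2:5]1[O:3][O:4]1`

The nitrogen N1 of the pyridine ring carries no substituent, and both of its ring neighbours are carbons bearing hydrogen. The trimethylsilyl group sits one atom further out, on a ring carbon joined to one of those neighbours. The other partner is a three-membered ring of one carbon and two oxygens. Its carbon is C5, a methylene, and its oxygens are O3 and O4. The reaction as drawn is `C[Si](C)(C)c1ccc[n:1]c1.[CH2:5]1[O:3][O:4]1>>C[Si](C)(C)c1ccc[n+:1]([O-:3])c1.[CH2:5]=[O:4]`.

The step drawn here, read from left to right, is an oxidation of a pyridine at nitrogen to its N-oxide by a dioxirane.

In the drawing, N1-O3 forms, O3-O4 breaks and O3-C5 breaks, while O4-C5 rises to a double bond.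

From the structures one would expect the lone pair on N1 to attack O3, with O3-O4 stretching as N1-O3 forms. Trading the peroxide ring for a carbonyl double bond and a nitrogen-oxygen bond should release a great deal of energy, and the transition state should come early. The forecaster judged the ring nitrogen a respectable nucleophile, and it thought that the silyl group would enrich the lone pair slightly. The forecaster guessed a value for the barrier from that reading of N1 and of the unsubstituted C5. The forecaster reasoned that the weak O3-O4 would have to stretch to make O3 electrophilic, so O3-O4 should change before O3-C5. The forecaster pictured a path in two stages, with nitrogen attack and peroxide cleavage in the one and the release of O3 from C5 in the other.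

The calculation follows these atoms along the path. For what comes next, the level is B3LYP-D3(BJ)/def2-SVP in the gas phase, the energies are given in electronic energy and a barrier is counted from the complex of the two partners, unless something else is named. Throughout, bond orders are Wiberg bond orders in the IAO basis.

The atom to look at is O3, with its contacts to N1, O4 and C5: at 1% of the stretch of the path in which the bonds change, the electronic energy at B3LYP-D3(BJ)/def2-SVP in the gas phase is 7.6 kcal/mol above the complex of the two partners, with N1-O3 at 2.24 Å (bond order 0.09), O3-O4 at 1.56 Å (0.88), O3-C5 at 1.37 Å (0.97).

Where on this stretch does the transition state lie? The transition state lies at 45% of the stretch of the path in which the bonds change.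

How high is that point? The climb comes out as a barrier that comes to 24.2 kcal/mol above the complex of the two partners, in electronic energy at ωB97M-V/def2-TZVP//B3LYP-D3(BJ)/def2-SVP in the gas phase. The path itself has a barrier that comes to 15.4 kcal/mol above the complex of the two partners, in electronic energy at B3LYP-D3(BJ)/def2-SVP in the gas phase. The blind forecast of 12.0 kcal/mol for the barrier in electronic energy above the complex of the two partners at B3LYP-D3(BJ)/def2-SVP in the gas phase lies 3.4 kcal/mol under the calculated value.

As for its position, the blind forecast that the transition state would be early holds: judged by how far the bond changes have come at the transition state, 36% on average (under 40% early, over 60% late), the transition state is early; the per cent of the stretch says where it lies on the way, which is another measure.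

Do the bonds at O3 change together or one after the other? The blind forecast that O3-O4 would change before O3-C5 along the path holds: along the path O3-O4 changes before O3-C5. In detail, O3-O4 reaches half of its change at 41% of the stretch of the path in which the bonds change, N1-O3 reaches half of its change at 52% of that stretch and O3-C5 reaches half of its change at 69% of that stretch.

The blind forecast that the path would run in two stages does not hold: the path runs in one stage.

Beyond the saddle point, O3 is again the atom to look at: at 77% of the stretch of the path in which the bonds change, the electronic energy at B3LYP-D3(BJ)/def2-SVP in the gas phase is 7.6 kcal/mol below the complex of the two partners, with N1-O3 at 1.40 Å (bond order 1.06), O3-O4 at 2.26 Å (0.11), O3-C5 at 1.72 Å (0.41).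

At 77% of that stretch the path is not yet at its end: the energy there lies 31.1 kcal/mol above the minimum at the product end of the path. The path as a whole has a -38.7 kcal/mol reaction energy between the minima at the two ends of the path, in electronic energy at B3LYP-D3(BJ)/def2-SVP in the gas phase. On the same geometries the more reliable ωB97M-V/def2-TZVP gives this step a reaction energy of -31.6 kcal/mol.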